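In `CC(=O)O[c:6]1nc[cH:4][n:2][n:5]1.c1cc(C[C:3]#[CH:9])co1>>CC(=O)O[c:6]1nc[cH:4][cH:9][c:3]1Cc1ccoc1.[N:2]#[N:5]`, an acetoxy group sits on C6 of the triazine ring, and a methylene carrying a furan ring sits on C3 of the alkyne.

As drawn, from left to right, this step is a Diels-Alder reaction of a triazine or pyridazine with an alkyne in which dinitrogen leaves in the same kinetic step. From the saddle point the path followed at this level leads down to the aromatic ring and dinitrogen and passes the bicyclic adduct's geometry without stopping at a minimum.

The triazine is a six-membered ring with three nitrogens. N5 and N2 stand side by side, with N5 bonded to C6 and N2 bonded to C4. C6 and C4 are linked one way through those two nitrogens and the other way through the two unlabelled ring atoms, a nitrogen next to C6 and a carbon next to C4. C6 bears the acetoxy oxygen and C4 bears a hydrogen. The alkyne has a hydrogen on its end carbon, C9, and its inner carbon, C3, is joined through the methylene to the furan. Two bonds form: C6-C3 joins the ring carbon with the acetoxy group to the inner alkyne carbon, and C4-C9 joins the other reacting ring carbon to the alkyne end. Two bonds break, C6-N5 and N2-C4, and these cut N5 and N2 out of the ring. N5-N2 becomes the triple bond of dinitrogen, and C3-C9 drops from a triple bond to a bond of the new ring. The product is a pyridine in which C3 and C9 fill the places of N5 and N2: C6 bears the acetoxy group, C3 bears the furan-carrying methylene, and C4 and C9 each bear a hydrogen.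

The class here is one where two molecules meet at the saddle point; the barriers stand above the separated molecules, and B3LYP-D3(BJ)/def2-SVP supplied energies, geometries and harmonic frequencies, for ideal gases at 298.15 K, 1 atm each. A free energy of activation holds more than the electronic barrier: the changes in zero-point energy and thermal enthalpy, and the entropy change times minus the temperature. The electronic barrier of this step, 20.3 kcal/mol, becomes 35.7 kcal/mol in free energy: the correction amounts to +15.4 kcal/mol. By itself the entropy term is +15.4 kcal/mol: two molecules that moved freely are one unit at the saddle point, and that motion is now vibration. In the 296 steps counted for this class the median correction is +14.1 kcal/mol, four in five from +12.9 kcal/mol to +15.4 kcal/mol; this step's correction lies at the upper end of that range. Adding 14.1 kcal/mol to the electronic barrier of each of these steps gave the one in free energy to within 1.3 kcal/mol in at least four cases in five: the margin to keep. Checked on this step itself: 34.4 kcal/mol from the rule, 35.7 kcal/mol from the calculation, a distance of 1.3 kcal/mol, inside the margin.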